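What is the size and the direction of the correction to the barrier of a step like this one, and what margin do I keep on a further step?

Begin with the ring of atoms in which the bonds change: at the saddle point of `[H]/N=[C:2](/[N:3]=[CH:1]/C)[O:6]C>>C[O:6][CH:1](C)[N:3]=[C:2]=N`, the reacting atoms C1, N3, C2 and O6 form a ring of four atoms. The steps classed with this one are steps that start from one molecule, taken from a public data set and computed anew; they share one pattern of bonds with it: a carbon-oxygen bond forms, a carbon-oxygen bond breaks, a carbon-nitrogen single bond becomes a double bond and a carbon-nitrogen double bond becomes a single bond. Of a structure only the changing bonds, and which of them have an atom in common, decide on membership; 9 non-hydrogen atoms is the largest member's size.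

Now take your own molecule, starting from the reactant, which is an open chain. C2 has three neighbours: a terminal nitrogen that bears one hydrogen and is double-bonded to C2, the oxygen O6, and N3, joined to C2 by a single bond. O6 carries a methyl group of its own, and with it forms a methoxy group on C2. N3 is double-bonded to C1, and C1 bears one hydrogen and a methyl group.

Four bonds are involved in the step. The new bond C1-O6 forms and C2-O6 breaks. C1-N3 drops to a single bond, and C2-N3 rises to a double bond. New in the product are a saturated carbon C1, which now bears the methoxy group beside its hydrogen and its methyl group, and a carbon C2 that stands between two double bonds, one to N3 and one to the terminal nitrogen.

B3LYP-D3(BJ)/def2-SVP for energies, geometries and harmonic frequencies alike, an ideal gas at 298.15 K and 1 atm; in this class one molecule passes through the saddle point, and barriers count from the minimum at the reactant end of the path. The Gibbs free energy of activation is the electronic barrier plus the changes in zero-point energy and thermal enthalpy, plus the entropy term, which is minus the temperature times the change in entropy. In free energy the barrier of this step reads 46.9 kcal/mol, in electronic energy 48.7 kcal/mol: they differ by the correction, -1.8 kcal/mol. Counted over 66 of the class's steps, the correction has a median of -1.5 kcal/mol; the middle four fifths reach from -2.9 kcal/mol to -0.5 kcal/mol; the step told here lies inside that range. The rule to carry over: electronic barrier less 1.5 kcal/mol gives the barrier in free energy, within 1.4 kcal/mol for at least four in five counted steps. Checked on this step itself: 47.2 kcal/mol from the rule, 46.9 kcal/mol from the calculation, a distance of 0.3 kcal/mol, inside the margin.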